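Look at the ring of five reacting atoms at the transition state, and keep the reaction as drawn beside it: `C=C[C:8]#[N+:7][O-:3].CO/[CH:9]=[CH:4]/C#N>>C=C[C:8]1=[N:7][O:3][C@@H:9](OC)[C@@H:4]1C#N`. Which atoms are they? Three come from `C=C[C:8]#[N+:7][O-:3]`: C8, N7 and O3, a chain of carbon, nitrogen and oxygen. Two come from `CO/[CH:9]=[CH:4]/C#N`: C9 and C4, the two carbons of its double bond.

Read the first partner as you see it drawn. C8 is triply bonded to N7, N7 bears a formal plus charge, O3 bears a formal minus charge, and C8 also carries a vinyl group. Now the second partner. C9 carries a methoxy group and one hydrogen, and C4 carries a cyano group and one hydrogen.

What has to happen to reach `C=C[C:8]1=[N:7][O:3][C@@H:9](OC)[C@@H:4]1C#N`? Two bonds form. C8-C4 joins the carbon end of the chain to the carbon with the cyano group, and O3-C9 joins the oxygen end to the carbon with the methoxy group. And the multiple bonds? C8-N7 drops to a double bond, and C4-C9 drops to a single bond. Where do the formal charges go? The product is drawn with none: N7 is neutral, double bonded to C8 and single bonded to O3, and O3 is neutral with its two single bonds.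

Count round the product and you find a five-membered ring of C8, N7, O3, C9 and C4. C9 and C4 each end up with four different groups, so the product has two stereocentres. Which groups stay as they are? The vinyl group on C8, the methoxy group on C9 and the cyano group on C4 are drawn unchanged on both sides.

So you know the atoms and the bonds. How high is the barrier for this step?

No structure was relaxed in a solvent: each number there rests on single points at the gas-phase geometries and is set against the gas phase; energies are electronic, at B3LYP-D3(BJ)/def2-SVP, the barrier counted from the complex of the two partners; 0.5 kcal/mol or less counts as about the same. The calculation gives this step a barrier of 17.3 kcal/mol in the gas phase. For acetonitrile, the conductor-like model lowers the barrier by 2.4 kcal/mol; SMD lowers it by 2.4 kcal/mol. For toluene, the conductor-like model lowers the barrier by 1.3 kcal/mol; SMD lowers it by 0.3 kcal/mol: the second counts as about the same as in the gas phase. Acetonitrile leaves the barrier 1.1 kcal/mol below where toluene leaves it, both in the conductor-like model. The charges are IAO charges. The labelled atoms are C8, N7 and O3 of the first partner and C9 and C4 of the second: C8-C4 and O3-C9 form, C8-N7 drops to a double bond, and C4-C9 drops to a single bond. At the transition state the labelled atoms bear about as much charge, signs aside, as at the reactant end of the path. Take 100 steps computed alike whose labelled atoms bear about as much charge, signs aside, at the transition state: acetonitrile in the conductor-like model lowers the barrier in 51 of them, leaves it about the same in 33 and raises it in 16; this step is among the 51 with the lower barrier; in SMD acetonitrile lowers this step's barrier.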